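`C[Si](C)(C)[C:8]([CH2:7][SiH:1](C)C)=[O:3]>>C[Si](C)(C)[C:8](=[CH2:7])[O:3][SiH:1](C)C`

`C[SiH:1](C)[CH2:7][CH:8]=[O:3]>>C[SiH:1](C)[O:3][CH:8]=[CH2:7]`

The pair shown is made of two reactions of a single class: each time, from left to right as drawn, a 1,3-shift of a silyl group from carbon to oxygen.

The trimethylsilyl member and the hydrogen member share the same four reacting atoms: Si1, which carries two methyl groups and its own hydrogen, the methylene carbon C7, the carbonyl carbon C8 and the carbonyl oxygen O3. On the left-hand side of each reaction stands an open chain in which C7 links Si1 to the carbonyl group. On the right-hand side stands a silyl enol ether, with a methylene end at C7 and Si1 on oxygen. The right-hand side has the new Si1-O3 bond, and the Si1-C7 bond is lost. C7-C8 rises to a double bond, and C8-O3 drops to a single bond.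

The one changed group stands on C8, an atom whose bonds change. In the trimethylsilyl member it is a trimethylsilyl group, bound through its silicon, which makes the left-hand side an acylsilane. In the hydrogen member it is a single hydrogen atom, which makes the left-hand side an aldehyde. It stays on C8 on both sides. It is next to C7 and O3, and further off from Si1, which lies beyond C7 on the left-hand side and beyond O3 on the right-hand side.

Which member has the lower, that is the more negative, reaction energy is said only for differences above 1.0 kcal/mol; a reaction energy is, for both members, the difference between the reactant and the product, each at its lowest located minimum, left-hand side subtracted from right-hand side; the four numbers rest on the structures optimised at B3LYP-D3(BJ)/def2-SVP, on which the harmonic frequencies are computed at the same level; the level B3LYP-D3(BJ)/def2-SVP and the gas phase are common to the four reaction energies; the conditions behind a free energy are an ideal gas at 1 atm for each molecule, and 298.15 K.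

The trimethylsilyl member's reaction energy in electronic energy amounts to -11.3 kcal/mol, the hydrogen member's to -9.5 kcal/mol; the difference comes to 1.8 kcal/mol, and the lower value belongs to the trimethylsilyl member.

Taken in free energy, the reaction energy is -10.2 kcal/mol in the trimethylsilyl member's case and -8.8 kcal/mol in the hydrogen member's; the two differ by 1.4 kcal/mol, with the trimethylsilyl member the lower.

Run the hydrogen member's reaction forwards and the trimethylsilyl member's backwards, on paper: the energy of that exchange is the hydrogen member's reaction energy less the trimethylsilyl member's.

Between electronic energy and free energy the shifts in reaction energy are +1.1 kcal/mol for the trimethylsilyl member, +0.7 kcal/mol for the hydrogen member: the difference goes from +1.8 kcal/mol to +1.4 kcal/mol, a change of 0.4 kcal/mol.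

For 196 counted pairs from 185 reactions of the class, signs aside, the median is 0.5 kcal/mol for a reaction energy's shift and 0.6 kcal/mol for a difference's change, and 1.2 kcal/mol bounds the change in eight pairs out of ten; ranking is possible in electronic energy for 145 pairs: in free energy the ranking comes out the same in 136, opposite in none, too close to call in 9; this pair was itself counted for the class.

For one more pair from the class, the difference in electronic energy is kept as the estimate in free energy, with 1.2 kcal/mol either way covering eight cases out of ten; in 136 of the 145 ranked pairs the lower member stays the same; single reaction energies are shifted no more than differences in this class: 0.5 kcal/mol against 0.6 kcal/mol in the median; what is measured is the change of the kind of energy, not the error of the harmonic treatment.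

This pair's own difference changes by 0.4 kcal/mol between the two settings, within the rule's 1.2 kcal/mol; and the trimethylsilyl member keeps the lower reaction energy from electronic energy to free energy.

How often such an estimate holds was counted on some computed cases of the class; for further cases it may hold less often.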